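One ketene, `C[CH:5]=[C:3]=O`, carries a methyl group on C5, and C5 is joined by a double bond to C3, which bears the ketene oxygen. The other ketene, `[O:8]=[C:9]=CBr`, carries a bromine on the carbon next to C9, and C9 is joined by a double bond to O8. The whole step as drawn is `C[CH:5]=[C:3]=O.BrC=[C:9]=[O:8]>>C[C@H:5]1[C:3](=O)[O:8]/[C:9]1=C/Br`. The step drawn here, read from left to right, is a [2+2] cycloaddition of two ketenes to a 4-alkylidene beta-lactone (the diketene type).

What has to change on the way from left to right? For every bond named below, by bond order is meant the Wiberg bond order in the IAO basis. Two bonds form, C5-C9 and C3-O8. C5-C3 drops to a single bond, and C9-O8 drops to a single bond. The product on the right holds a four-membered ring.

In what sequence should these changes come, judged from the structures alone? The forecaster reasoned that the two new bonds would not form in a symmetric way. It thought that the methyl group would raise the nucleophilicity of C5. It thought that the substituent next to C9 would enhance the electrophilicity of C9. The forecaster expected the attack of C5 on C9 to dominate the transition state. Charge should then gather on O8. The forecaster pictured O8 swinging onto C3 only past the saddle point. It concluded that C5-C9 would change before C3-O8. It inferred that the path would run in two stages through a single transition state.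

How high should the pass be, and where should it stand? The forecaster argued that the developing charge separation would find no solvent to stabilize it. It expected the pairing of the methyl group with the bromine to moderate the barrier. The forecaster judged that the leading bond would be partly formed at the saddle point with the ring still unclosed. It concluded that the transition state would be central.

Where, then, does the transition state lie? The level is B3LYP-D3(BJ)/def2-SVP in the gas phase and the energies are given in electronic energy, unless something else is named; a barrier is counted from the complex of the two partners. The transition state lies at 41% of the stretch of the path in which the bonds change. The atoms to look at there are C5, C9, C3 and O8: at 41% of the stretch of the path in which the bonds change the electronic energy at B3LYP-D3(BJ)/def2-SVP in the gas phase is 19.4 kcal/mol above the complex of the two partners, with C5-C9 at 1.77 Å (bond order 0.60), C3-O8 at 2.44 Å (0.11). For the position of the saddle point, the blind forecast that the transition state would be central does not hold: judged by how far the bond changes have come, the transition state is early.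

How high is the pass itself? Its height comes out as a barrier of 19.4 kcal/mol in electronic energy above the complex of the two partners at B3LYP-D3(BJ)/def2-SVP in the gas phase. Beside it stands a barrier of 19.3 kcal/mol in electronic energy above the complex of the two partners at ωB97M-V/def2-TZVP//B3LYP-D3(BJ)/def2-SVP in the gas phase. The blind forecast of 24.0 kcal/mol for the barrier in electronic energy above the complex of the two partners at B3LYP-D3(BJ)/def2-SVP in the gas phase was 4.6 kcal/mol too high.

Which of the two new bonds has come further at the saddle point? C5-C9 is further along than C3-O8 at the transition state. And over the whole stretch of the path, where does each bond pass its midpoint? C5-C9 is half changed at 35% of the stretch of the path in which the bonds change, and C3-O8 is half changed at 71% of that stretch. The blind forecast that C5-C9 would change before C3-O8 along the path holds: along the path C3-O8 lags behind C5-C9. On the shape of the path: the forecast that the path would run in two stages does not hold: along the path the bonds change in one stage.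

What do the two ring bonds look like on the far side of the saddle point? There, at 99% of the stretch of the path in which the bonds change the electronic energy at B3LYP-D3(BJ)/def2-SVP in the gas phase is 8.9 kcal/mol below the complex of the two partners, with C5-C9 at 1.52 Å (bond order 0.96), C3-O8 at 1.44 Å (0.90). The point at 99% of that stretch is not the path's end: its energy stands 21.4 kcal/mol above the minimum at the product end of the path. Overall the step has a reaction energy in electronic energy between the minima at the two ends of the path at B3LYP-D3(BJ)/def2-SVP in the gas phase that comes to -30.3 kcal/mol.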